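`[CH2:9]=[NH+:6][CH2-:5].C[C:3](C)=[CH:8]C1CC1`

C3 carries two methyl groups and C8 carries one hydrogen and a cyclopropyl group, and these two carbons are joined by the double bond of the alkene. In the other partner, N6 bears a hydrogen and a positive charge and stands between two carbons: C9, a methylene end double-bonded to N6, and C5, a methylene end with a formal negative charge. The reaction as drawn is `[CH2:9]=[NH+:6][CH2-:5].C[C:3](C)=[CH:8]C1CC1>>C[C:3]1(C)[CH2:9][NH:6][CH2:5][C@@H:8]1C1CC1`. As drawn, from left to right, this step is a 1,3-dipolar cycloaddition of an azomethine ylide to an alkene.

Two bonds form, C9-C3 and C5-C8, and they close a ring of five atoms: C3, C9, N6, C5 and C8. C9 ends up on C3, the carbon with the two methyl groups, and C5 ends up on C8, the carbon with the cyclopropyl group. C9-N6 drops to a single bond. C3-C8 drops to a single bond. N6-C5 stands as a single bond in both drawings. The formal charges on N6 and C5 are gone from the drawn product, and the three-membered ring of the cyclopropyl group is drawn intact on both sides. The path followed here is the endo one: the reacting atoms form a ring of five atoms at the transition state.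

Here the level is B3LYP-D3(BJ)/def2-SVP in the gas phase, energies are told in electronic energy and a barrier is measured from the complex of the two partners, save where something else is named. Bond orders are Wiberg bond orders in the IAO basis and charges are IAO charges.

The two distances to watch are C9-C3 and C5-C8. 26% into the stretch of the path in which the bonds change, the electronic energy at B3LYP-D3(BJ)/def2-SVP in the gas phase stands at 10.0 kcal/mol above the complex of the two partners; C9-C3 is 2.63 Å long (bond order 0.14), C5-C8 is 2.61 Å long (0.15).

Where on the path does the transition state lie? The transition state comes at 38% of the stretch of the path in which the bonds change.

How high does it stand? The calculation gives a barrier of 10.8 kcal/mol at B3LYP-D3(BJ)/def2-SVP in the gas phase, in electronic energy, above the complex of the two partners. Beside it stands a barrier of 11.5 kcal/mol at ωB97M-V/def2-TZVP//B3LYP-D3(BJ)/def2-SVP in the gas phase, in electronic energy, above the complex of the two partners.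

How far have the two new bonds come at the transition state? Early or late is judged here by the bond orders: on average the two forming bonds have come 25% of their way at the transition state (early under 40%, late over 60%), which makes it early; the place on the way, in per cent of the stretch, is a second measure.

Is either of the two new bonds further along there? C5-C8 and C9-C3 are about equally far along at the transition state.

Do C9-C3 and C5-C8 change together or one after the other? Along the path C5-C8 and C9-C3 change together. Along the path the bonds change in one stage.

Where does each of the two reach the midpoint of its change? C9-C3 has made half of its change by 55% of the stretch of the path in which the bonds change, and C5-C8 has made half of its change by 54% of that stretch.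

The same two bonds, C9-C3 and C5-C8, are the ones to read once more. 99% into the stretch of the path in which the bonds change, the electronic energy at B3LYP-D3(BJ)/def2-SVP in the gas phase stands at 43.6 kcal/mol below the complex of the two partners; C9-C3 is 1.69 Å long (bond order 0.92), C5-C8 is 1.67 Å long (0.93).

At 99% of that stretch the path is not yet at its end: the energy there lies 10.7 kcal/mol above the minimum at the product end of the path. For the whole step the calculation finds a reaction energy of -54.3 kcal/mol at B3LYP-D3(BJ)/def2-SVP in the gas phase, in electronic energy, between the minima at the two ends of the path. On the same geometries the more reliable ωB97M-V/def2-TZVP gives this step a reaction energy of -64.2 kcal/mol.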